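How high is the barrier for `Cl[C:3]1=[CH:2][CH:8]=[CH:6]C1.FC(F)[CH:1]=[O:7]>>FC(F)[C@H:1]1[C@H:6]2C[C@:3](Cl)([CH:2]=[CH:8]2)[O:7]1`, and how far does that number differ from one level of theory to another?

Start with the bonds that have to change. C6-C1 forms and C3-O7 forms, joining the aldehyde carbon C1 to one end of the diene and the aldehyde oxygen O7 to the other end, the chlorine-bearing C3. No bond is drawn as breaking outright. C1-O7 drops to a single bond, C2-C3 and C6-C8 each drop to a single bond, and C8-C2 rises to a double bond. The difluoromethyl group stays on C1, the chlorine stays on C3, and the methylene carbon of the old five-membered ring ends up bridging C3 and C6.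

The step drawn here, read from left to right, is a hetero-Diels-Alder reaction of a diene with a heterodienophile.

The saddle point and the minima on both sides were optimised at B3LYP-D3(BJ)/def2-SVP; every other level here is a single point on those structures. At the saddle point the reacting atoms form a ring of six atoms, and the shape is exo, with the difluoromethyl group as the reference group.

So what does it cost to reach that saddle point, and what does the whole step deliver? And what do those two numbers become at the other levels?

What follows is electronic energy at B3LYP-D3(BJ)/def2-SVP in the gas phase, with each barrier counted from the separated molecules, wherever nothing else is named. The calculation gives the step an 8.9 kcal/mol barrier at B3LYP-D3(BJ)/def2-SVP in the gas phase, in electronic energy, above the separated molecules. For the whole step it finds a -16.8 kcal/mol reaction energy at B3LYP-D3(BJ)/def2-SVP in the gas phase, in electronic energy, between the separate, relaxed molecules of the two sides.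

Now change the functional and leave the basis set as it is. The step now carries a 12.1 kcal/mol barrier at ωB97X-D/def2-SVP//B3LYP-D3(BJ)/def2-SVP in the gas phase, in electronic energy, above the separated molecules. The two sides of the step stand at a -21.4 kcal/mol reaction energy at ωB97X-D/def2-SVP//B3LYP-D3(BJ)/def2-SVP in the gas phase, in electronic energy, between the separate, relaxed molecules of the two sides. With B3LYP-D3(BJ)/def2-SVP as the reference, ωB97X-D/def2-SVP//B3LYP-D3(BJ)/def2-SVP gives a barrier, counted from the separated molecules, that is 3.2 kcal/mol higher, in electronic energy in the gas phase.

Then keep that functional and change the basis set. Here the step carries a 16.7 kcal/mol barrier at ωB97X-D/def2-TZVP//B3LYP-D3(BJ)/def2-SVP in the gas phase, in electronic energy, above the separated molecules. The two sides stand at a -14.7 kcal/mol reaction energy at ωB97X-D/def2-TZVP//B3LYP-D3(BJ)/def2-SVP in the gas phase, in electronic energy, between the separate, relaxed molecules of the two sides. With B3LYP-D3(BJ)/def2-SVP as the reference, ωB97X-D/def2-TZVP//B3LYP-D3(BJ)/def2-SVP gives a barrier, counted from the separated molecules, that is 7.8 kcal/mol higher, in electronic energy in the gas phase.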